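Bonds to track in `COC(=O)[N:4]=[N+:6]=[N-:3].CO[C:9]#[C:1]C>>COC(=O)[n:4]1[n:6][n:3][c:1](C)[c:9]1OC`: N4-C9 and N3-C1 are the two new ones, and as drawn no bond breaks. Reading the labels on the azide side, N4 carries the methoxycarbonyl group and is joined to N6, which is joined to the terminal N3. On the alkyne side, C9 carries the methoxy group and C1 the methyl group, with C9-C1 drawn as a triple bond. So N4 ends up on the carbon with the methoxy group, and N3 on the carbon with the methyl group. The product ring has five atoms: N4, N6, N3, C1 and C9. The step drawn here, read from left to right, is a 1,3-dipolar cycloaddition of an azide to an alkyne.

Where the geometries come from: the saddle point and the minima on both sides were optimised at B3LYP-D3(BJ)/def2-SVP in the gas phase, and every other level here is a single point on those structures. Open questions for later me: how high is the saddle point above the separated molecules, how much energy separates the two sides of the step, and how far does each number differ from level to level?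

Convention for these notes: the setting, unless another is named: electronic energy, B3LYP-D3(BJ)/def2-SVP, the gas phase, with a barrier measured from the separated molecules. Take the level of the geometries: the calculation finds a 9.3 kcal/mol barrier at B3LYP-D3(BJ)/def2-SVP in the gas phase, in electronic energy, above the separated molecules. For the two sides of the step, the same structures come with a -70.2 kcal/mol reaction energy at B3LYP-D3(BJ)/def2-SVP in the gas phase, in electronic energy, between the separate, relaxed molecules of the two sides.

Now the next level, a single point on those structures. Here the saddle point comes with a 13.3 kcal/mol barrier at B3LYP/6-31G(d)//B3LYP-D3(BJ)/def2-SVP in the gas phase, in electronic energy, above the separated molecules. The two sides of the step are separated by a -65.7 kcal/mol reaction energy at B3LYP/6-31G(d)//B3LYP-D3(BJ)/def2-SVP in the gas phase, in electronic energy, between the separate, relaxed molecules of the two sides. How far does that barrier stand from the one at the geometry's own level? With B3LYP-D3(BJ)/def2-SVP as the reference, B3LYP/6-31G(d)//B3LYP-D3(BJ)/def2-SVP gives a barrier, counted from the separated molecules, that is 4.0 kcal/mol higher, in electronic energy in the gas phase.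

Same questions for the last level, again a single point on those structures. The saddle point now comes with a 17.3 kcal/mol barrier at ωB97M-V/def2-TZVP//B3LYP-D3(BJ)/def2-SVP in the gas phase, in electronic energy, above the separated molecules. Between the two sides of the step lies a -70.1 kcal/mol reaction energy at ωB97M-V/def2-TZVP//B3LYP-D3(BJ)/def2-SVP in the gas phase, in electronic energy, between the separate, relaxed molecules of the two sides. And the distance of this barrier from the one at the geometry's own level? With B3LYP-D3(BJ)/def2-SVP as the reference, ωB97M-V/def2-TZVP//B3LYP-D3(BJ)/def2-SVP gives a barrier, counted from the separated molecules, that is 8.0 kcal/mol higher, in electronic energy in the gas phase.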